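`C[N@@+:6](c1ccccc1)([CH2:9][C:2]#[CH:1])[O-:3]>>C[N:6](c1ccccc1)[O:3][CH:1]=[C:2]=[CH2:9]`

`C[N@+:6](c1ccccc1F)([CH2:9][C:2]#[CH:1])[O-:3]>>C[N:6](c1ccccc1F)[O:3][CH:1]=[C:2]=[CH2:9]`

The pair shown is made of two reactions of a single class: each time, from left to right as drawn, a [2,3] shift of propargylamine N-oxides to O-allenyl hydroxylamines.

The two structures differ at one place: the aryl group on N6 is a plain phenyl ring in the phenyl member, and in the 2-fluorophenyl member a fluorine atom stands on the ring carbon next to the one bonded to N6. On the left-hand side of each reaction, N6 bears a formal positive charge and O3 a formal negative charge, and a propargyl chain is attached to N6 through C9, with a carbon-carbon triple bond between C1 and C2 at its terminus. On the right-hand side stands a neutral hydroxylamine: the three-carbon chain is attached to O3 through C1 as an allenyl group, and C9 is its terminal methylene. The bond C1-O3 forms and C9-N6 breaks. C1-C2 drops to a double bond, and C2-C9 rises to a double bond. On both sides the aryl group stands directly on N6, an atom whose bonds change, and in the 2-fluorophenyl member two ring carbons separate the fluorine atom from N6.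

A reaction energy is, for both members, the difference between the reactant and the product, each at its lowest located minimum, left-hand side subtracted from right-hand side; the four numbers rest on the structures optimised in the gas phase; lower means further towards the negative; at 1.0 kcal/mol or less apart, two reaction energies are too close to call; the four reaction energies are electronic energies, computed at B3LYP-D3(BJ)/def2-SVP.

For the reaction energy in the gas phase the calculation returns -25.5 kcal/mol for the phenyl member and -25.5 kcal/mol for the 2-fluorophenyl member, one and the same value to the tenth: no lower member is named.

In a conductor-like polarizable continuum model of acetonitrile, -19.7 kcal/mol is computed as the reaction energy of the phenyl member, -18.4 kcal/mol as that of the 2-fluorophenyl member; the two differ by 1.3 kcal/mol, with the phenyl member the lower.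

The difference, the 2-fluorophenyl member's reaction energy less the phenyl member's, is itself a reaction energy: that of a formal exchange, the 2-fluorophenyl member's reaction run forwards and the phenyl member's run backwards.

As the medium changes, the phenyl member's reaction energy shifts by +5.8 kcal/mol, the 2-fluorophenyl member's by +7.1 kcal/mol; the difference was 0.0 kcal/mol and becomes +1.3 kcal/mol: a change of 1.3 kcal/mol.

Within the class (46 counted pairs from 36 reactions), a reaction energy shifts by 6.5 kcal/mol in the median, a difference by 0.4 kcal/mol (sizes only); eight in ten differences change by 0.9 kcal/mol at most; for the 25 pairs that can be ranked in the gas phase, the ranking in the conductor-like model of acetonitrile is the same in 22, reversed in none and too close to call in 3; this pair is one of the pairs counted for the class.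

For a pair of the class that was not counted, the difference in the gas phase serves as the estimate in the conductor-like model of acetonitrile, to within 0.9 kcal/mol eight times out of ten; the lower member stays the lower in 22 of 25 pairs that can be ranked; one reaction energy alone shifts by 6.5 kcal/mol in the median, at least double the 0.4 kcal/mol of a difference; the counts compare one setting with the other and give no verdict on the continuum model.

Carried over unchanged, this pair's difference would be off by 1.3 kcal/mol, outside the 0.9 kcal/mol allowed; no ranking can be given in the gas phase; in the conductor-like model of acetonitrile the phenyl member is the lower.

How often such an estimate holds was counted on some computed cases of the class; for further cases it may hold less often.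

For steps of this kind the more reliable ωB97M-V/def2-TZVP puts the gas-phase reaction energy about 6 kcal/mol higher than B3LYP-D3(BJ)/def2-SVP does.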